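`C[Si](C)(C)[N:5]=[N+:7]=[N-:3].Brc1ccc([C:2]#[CH:6])cc1`

We begin with the ring of reacting atoms at the saddle point: five atoms, N5, N7, N3, C6 and C2, all read off the reaction as drawn, `C[Si](C)(C)[N:5]=[N+:7]=[N-:3].Brc1ccc([C:2]#[CH:6])cc1>>C[Si](C)(C)[n:5]1[n:7][n:3][cH:6][c:2]1-c1ccc(Br)cc1`. N5 carries the trimethylsilyl group, and C2 carries the bromophenyl ring. C6 carries a hydrogen. Two bonds form: N5-C2 and N3-C6. As drawn, from left to right, this step is a 1,3-dipolar cycloaddition of an azide to an alkyne.

The saddle point and the minima on both sides are optimised at B3LYP-D3(BJ)/def2-SVP, and every other level is a single point on those structures. How high is the barrier at the level of the geometry? How far does the number differ from level to level? We take one functional after another and, within each, one basis set after another.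

Here the level is B3LYP-D3(BJ)/def2-SVP in the gas phase, energies are told in electronic energy and a barrier is measured from the separated molecules, save where something else is named. The calculation gives a 14.7 kcal/mol barrier at B3LYP-D3(BJ)/def2-SVP in the gas phase, in electronic energy, above the separated molecules. For the step from left to right, we write down a reaction energy of -65.8 kcal/mol at B3LYP-D3(BJ)/def2-SVP in the gas phase, in electronic energy, between the separate, relaxed molecules of the two sides.

What does the dispersion term contribute? On the board goes a 24.9 kcal/mol barrier at B3LYP/def2-SVP//B3LYP-D3(BJ)/def2-SVP in the gas phase, in electronic energy, above the separated molecules. Beside it stands a reaction energy of -55.7 kcal/mol at B3LYP/def2-SVP//B3LYP-D3(BJ)/def2-SVP in the gas phase, in electronic energy, between the separate, relaxed molecules of the two sides. At B3LYP-D3(BJ)/def2-SVP, in electronic energy, the D3(BJ) dispersion term lowers the barrier, counted from the separated molecules, by 10.2 kcal/mol.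

Now we change the basis set and keep the rest. On the same geometries we have an 18.7 kcal/mol barrier at B3LYP-D3(BJ)/def2-TZVP//B3LYP-D3(BJ)/def2-SVP in the gas phase, in electronic energy, above the separated molecules. For the two sides of the step, we note a reaction energy of -57.6 kcal/mol at B3LYP-D3(BJ)/def2-TZVP//B3LYP-D3(BJ)/def2-SVP in the gas phase, in electronic energy, between the separate, relaxed molecules of the two sides. Set against B3LYP-D3(BJ)/def2-SVP, B3LYP-D3(BJ)/def2-TZVP//B3LYP-D3(BJ)/def2-SVP raises the barrier, counted from the separated molecules, by 4.0 kcal/mol; both barriers are in electronic energy in the gas phase.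

We turn to a second functional, on the basis set of the geometry. Here we read a 14.6 kcal/mol barrier at PBE0-D3(BJ)/def2-SVP//B3LYP-D3(BJ)/def2-SVP in the gas phase, in electronic energy, above the separated molecules. Next to it we place a reaction energy of -74.4 kcal/mol at PBE0-D3(BJ)/def2-SVP//B3LYP-D3(BJ)/def2-SVP in the gas phase, in electronic energy, between the separate, relaxed molecules of the two sides. Set against B3LYP-D3(BJ)/def2-SVP, PBE0-D3(BJ)/def2-SVP//B3LYP-D3(BJ)/def2-SVP moves the barrier, counted from the separated molecules, by 0.1 kcal/mol: the two values count as about the same; both barriers are in electronic energy in the gas phase.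

The same functional comes next with the other basis set. The board now carries an 18.0 kcal/mol barrier at PBE0-D3(BJ)/def2-TZVP//B3LYP-D3(BJ)/def2-SVP in the gas phase, in electronic energy, above the separated molecules. With it goes a reaction energy of -67.8 kcal/mol at PBE0-D3(BJ)/def2-TZVP//B3LYP-D3(BJ)/def2-SVP in the gas phase, in electronic energy, between the separate, relaxed molecules of the two sides. Set against B3LYP-D3(BJ)/def2-SVP, PBE0-D3(BJ)/def2-TZVP//B3LYP-D3(BJ)/def2-SVP raises the barrier, counted from the separated molecules, by 3.3 kcal/mol; both barriers are in electronic energy in the gas phase.

One level remains, and it brings a third functional. On those geometries we get a 20.7 kcal/mol barrier at ωB97M-V/def2-TZVP//B3LYP-D3(BJ)/def2-SVP in the gas phase, in electronic energy, above the separated molecules. We add a reaction energy of -66.0 kcal/mol at ωB97M-V/def2-TZVP//B3LYP-D3(BJ)/def2-SVP in the gas phase, in electronic energy, between the separate, relaxed molecules of the two sides. Set against B3LYP-D3(BJ)/def2-SVP, ωB97M-V/def2-TZVP//B3LYP-D3(BJ)/def2-SVP raises the barrier, counted from the separated molecules, by 6.0 kcal/mol; both barriers are in electronic energy in the gas phase.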